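`CO/[CH:5]=[CH:6]/[CH:4]=[CH:9]/C.C[CH:1]=[O:3]`

Which bonds have to be made and broken among C9, C1, C5 and O3 in `CO/[CH:5]=[CH:6]/[CH:4]=[CH:9]/C.C[CH:1]=[O:3]>>CO[C@@H:5]1[CH:6]=[CH:4][C@H:9](C)[C@@H:1](C)[O:3]1`? As drawn, from left to right, this step is a hetero-Diels-Alder reaction of a diene with a heterodienophile. Take the left side first. You have `C/[CH:9]=[CH:4]/[CH:6]=[CH:5]/OC`, an open carbon chain whose reacting stretch runs C5, C6, C4, C9, with double bonds between C5 and C6 and between C4 and C9. A methoxy group stands on C5, and a methyl group stands on C9. Beside it you have `C[CH:1]=[O:3]`, acetaldehyde, where C1 carries a methyl group and a double bond to O3. What stands on the right? You get `CO[C@@H:5]1[CH:6]=[CH:4][C@H:9](C)[C@@H:1](C)[O:3]1`, a six-membered ring of five carbons and one oxygen. Which bonds are new? C9-C1 forms, linking the methyl-bearing end of the chain to the aldehyde carbon. C5-O3 forms at the other end, linking the methoxy-bearing carbon to the aldehyde oxygen. And what is gone? C1-O3 drops to a single bond. C6-C5 drops to a single bond, and C9-C4 drops to a single bond. C4-C6 rises to a double bond. What do you see at the reacting atoms on the product side? C5, C9 and C1 are each drawn as stereocentres. Each reaction energy is the difference between the separate, relaxed molecules of the two sides: what the product side has, less what the reactant side has; throughout this class two molecules become one; everything here is at B3LYP-D3(BJ)/def2-SVP in the gas phase, the geometries and harmonic frequencies too; free energies are for ideal gases at 298.15 K, each species at 1 atm. In electronic energy the reaction energy is -26.4 kcal/mol, in free energy -7.4 kcal/mol: this step's correction comes to +19.0 kcal/mol. +15.2 kcal/mol is the entropy term by itself: two freely moving molecules have become one, which trades translation and rotation for vibration; beside the entropy term stands +3.8 kcal/mol of zero-point energy and thermal enthalpy. Taking every class together, over 22,021 computed steps in which two molecules become one, none larger than 28 non-hydrogen atoms, the corrections have their median at +18.1 kcal/mol; +16.1 kcal/mol to +19.7 kcal/mol holds four in five; without a class to go by, the estimate is the electronic reaction energy plus 18.1 kcal/mol, give or take 2.0 kcal/mol. The margin is too narrow for some kinds of joining, though, whose correction is only about 15 kcal/mol. +18.7 kcal/mol is the median correction of 648 counted steps of this one class; four in five of them lie from +17.1 kcal/mol to +19.4 kcal/mol; this step's own correction lies inside that range. With the class known, add 18.7 kcal/mol to a further step's electronic reaction energy to get the one in free energy, with a margin of 1.6 kcal/mol, that range's farthest reach from its median; it is the correction's spread that the margin measures: how accurate the reaction energy is at this level is another matter. On this step, by the count of molecules alone, -26.4 kcal/mol plus 18.1 kcal/mol gives -8.3 kcal/mol, 0.9 kcal/mol from the computed -7.4 kcal/mol: inside the count's margin of 2.0 kcal/mol. Worked with the class's median, -26.4 kcal/mol plus 18.7 kcal/mol comes to -7.7 kcal/mol, 0.3 kcal/mol from the computed -7.4 kcal/mol, inside the class's margin of 1.6 kcal/mol; here the class's rule comes nearer.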